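`COc1ccc([N+:4]([BH3-:3])=[CH2:1])cc1>>COc1ccc([N:4]([BH2:3])[CH3:1])cc1`

`COC(OC)[N+:4]([BH3-:3])=[CH2:1]>>COC(OC)[N:4]([BH2:3])[CH3:1]`

Taken from left to right as drawn, the one reaction is a hydride shift from boron to carbon in the Lewis adduct of a borane and an imine and so is the other.

Both reactions share one reacting core, and its atoms carry the same labels in each. On each left-hand side stands an overall neutral adduct in which N4 carries a formal positive charge and B3 a formal negative one. C1 is a methylene end, joined to N4 by a double bond, and B3 holds three hydrogens, H3 among them. On each right-hand side the formal charges are gone: B3 holds two hydrogens, and C1 is a methyl group on N4. In both reactions the H3-C1 bond forms, the B3-H3 bond is lost, and C1-N4 drops to a single bond.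

The one group that is changed is the substituent on N4 that belongs to neither B3 nor C1. In the 4-methoxyphenyl member it is a benzene ring bonded to N4 through a ring carbon, with a methoxy group at the para position. In the dimethoxymethyl member it is a single carbon bonded to N4, bearing two methoxy groups and one hydrogen. On both sides of each reaction this group sits on N4, an atom whose bonds change, and next to neither C1 nor B3; its methoxy oxygens lie further off.

Structures are not part of the comparison: reactants and products are the gas-phase ones in both media; a difference of 1.0 kcal/mol or less is too close to call; above that, the lower reaction energy is the more negative or less positive one; the four reaction energies are electronic energies, computed at B3LYP-D3(BJ)/def2-SVP; a reaction energy is, for both members, the difference between the reactant and the product, each at its lowest located minimum, left-hand side subtracted from right-hand side.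

The 4-methoxyphenyl member has a reaction energy of -30.4 kcal/mol in the gas phase, the dimethoxymethyl member one of -33.6 kcal/mol: the dimethoxymethyl member is lower in reaction energy by 3.2 kcal/mol.

In a conductor-like polarizable continuum model of toluene, -27.2 kcal/mol is computed as the reaction energy of the 4-methoxyphenyl member, -30.7 kcal/mol as that of the dimethoxymethyl member; the dimethoxymethyl member's reaction energy is the lower of the two, by 3.5 kcal/mol.

Subtracting the 4-methoxyphenyl member's reaction energy from the dimethoxymethyl member's gives the energy of a formal exchange: the dimethoxymethyl member's reaction forwards, the 4-methoxyphenyl member's backwards.

From the gas phase to the conductor-like model of toluene, +3.2 kcal/mol is the shift of the 4-methoxyphenyl member's reaction energy and +2.9 kcal/mol that of the dimethoxymethyl member's; that takes the difference from -3.2 kcal/mol to -3.5 kcal/mol: a change of 0.3 kcal/mol.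

From 80 reactions of this class 115 pairs were formed and counted: a reaction energy shifts by 3.0 kcal/mol in the median, a difference by 0.4 kcal/mol (sizes only); eight in ten differences change by 0.6 kcal/mol at most; a lower member is named in the gas phase in 79 pairs; in the conductor-like model of toluene that member stays lower in 72, gives way in none, and the call is too close in 7; this pair was itself counted.

If the pair is a new one of this class, the difference in the gas phase serves as the estimate in the conductor-like model of toluene, to within 0.6 kcal/mol eight times out of ten; of the 79 ranked pairs the ranking survives in 72; single reaction energies are shifted at least twice as much, 3.0 kcal/mol against 0.4 kcal/mol in the median; whether the continuum model is right in itself, these counts do not say.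

In this pair the difference changes by 0.3 kcal/mol, within the rule's 0.6 kcal/mol; in the gas phase as in the conductor-like model of toluene, the lower reaction energy belongs to the dimethoxymethyl member.

How often such an estimate holds was counted on some computed cases of the class; for further cases it may hold less often.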